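How close does a forecast made from the structures alone come to the calculation on this step?

Start with what the forecaster could see: the two reactants, the product, the bonds that change, the level and the medium. It could not see a single number of the calculation. The reaction it had in front of it is `C[C:4](C)=[C:2](N)[CH3:8].[O:3]=[CH2:5]>>C[C:4]1(C)[C:2](N)([CH2:5][OH:3])[CH2:8]1`. Partner A is `C[C:4](C)=[C:2]([CH3:8])N`, which bears C2, C4, H8 and C8, and partner B is `[CH2:5]=[O:3]`, which bears O3 and C5.

Read the drawing forward. C2 carries the amino group and the methyl carbon C8, while C4 carries two methyl groups. C5 is the carbonyl carbon and O3 its oxygen. Three bonds form: C2-C5, C4-C8 and O3-H8. C8-H8 breaks. C5-O3 drops to a single bond, and so does C2-C4. C2, C4 and C8 end up in a three-membered ring, and the product has the amino group and a hydroxymethyl group on C2.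

The forecaster reasoned that C8 would have to swing round to C4 while H8 was still in flight to O3. It expected the methyl group on C2 to bend out of the plane of the former double bond. It thought that the amino group and the two methyl groups on C4 would offer some help, and that neither would relieve this geometric demand. The forecaster argued that a hydrogen transfer from a methyl carbon to an oxygen with no catalyst would add its own cost. It judged that all of these costs would enter one barrier, and it guessed a figure for that. The forecaster reasoned that the transition state would be late because the new ring should close only once the other changes were well advanced. It expected C4-C8 to be still long at that point, but it expected the two carbons to be inside van der Waals contact. It expected O3-H8 to be largely formed by then.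

Now to the calculation, with a word on the energies: energies are given in electronic energy at ωB97M-V/def2-TZVP//B3LYP-D3(BJ)/def2-SVP in the gas phase, unless something else is named, and a barrier is counted from the separated molecules. For the orbitals of the two partners, the gap from the HOMO of partner A to the LUMO of partner B at B3LYP-D3(BJ)/def2-SVP, 3.8 eV, is smaller than the gap from the HOMO of partner B to the LUMO of partner A at B3LYP-D3(BJ)/def2-SVP, 8.5 eV. Divided into distortion and interaction, the 73.3 kcal/mol of electronic energy to distort partner A, the 29.8 kcal/mol of electronic energy to distort partner B and the electronic interaction energy of -51.0 kcal/mol between them add up to the barrier of 52.1 kcal/mol in electronic energy above the separated molecules at B3LYP-D3(BJ)/def2-SVP in the gas phase. For the barrier itself, the calculation arrives at a barrier in electronic energy above the separated molecules at ωB97M-V/def2-TZVP//B3LYP-D3(BJ)/def2-SVP in the gas phase that comes to 56.7 kcal/mol. The blind forecast of 58.0 kcal/mol for the barrier in electronic energy above the separated molecules at ωB97M-V/def2-TZVP//B3LYP-D3(BJ)/def2-SVP in the gas phase was 1.3 kcal/mol too high, which counts as a hit.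

Next, the geometry of the saddle point, beginning with the bond that closes the ring. The path ends with C4-C8 at 1.51 Å at the product end of the path, and the saddle point has C4-C8 at 2.21 Å at the transition state. The forecast of 2.10 Å for C4-C8 was 0.11 Å too short, which counts as a hit.

Then the oxygen end of the hydrogen transfer. Here the path ends with O3-H8 at 0.97 Å at the product end of the path, and the saddle point has O3-H8 at 1.42 Å at the transition state. The forecast of 1.30 Å for O3-H8 was 0.12 Å too short.

The two remaining bonds at the saddle point are C2-C5 at 1.65 Å and C8-H8 at 1.26 Å.

What moves at that point? The calculation has a single imaginary frequency of 1010i cm-1, and the path has a single stage. Of the stretching of the four forming and breaking bonds in the imaginary mode, O3-H8 makes up 63%, and of the stretching of the four forming and breaking bonds in the imaginary mode, C8-H8 makes up 34%.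

That leaves the look of the transition state, and it needs a measure: the bond orders are of Wiberg's kind, in the IAO basis, at B3LYP-D3(BJ)/def2-SVP. C2-C5 has made 81% of its change in bond order at the transition state, and C4-C8 has made 34% of its change in bond order. Of the hydrogen's two bonds, O3-H8 has made 35% of its change in bond order, and C8-H8 has made 37% of its change in bond order. O3-H8 is thus less fully formed at the transition state than the forecaster expected. On average the four forming and breaking bonds stand at 47% of their change in bond order. The blind forecast that the transition state would be late does not hold: this is a central transition state.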